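The forecaster could see the two drawn structures, the labels on the reacting atoms and the list of bonds that change; no energy, no length and no geometry from the calculation was available to it. The reactant is `O=c1cc[cH:4][cH:5]o1`, a six-membered ring that holds one oxygen atom and carries a carbonyl group next to that oxygen. C5 is the ring carbon on the other side of the ring oxygen, and it bears H5. Its neighbour C4 bears a hydrogen of its own. In the product, `O=C1C=C[CH2:4][C-:5]=[O+]1`, the former H5 stands on C4, which has thereby become a methylene carbon, and C5 is drawn with a negative formal charge beside a positively charged ring oxygen. C4-H5 forms and C5-H5 breaks, and the three reacting atoms make up a three-membered ring at the transition state.

From these structures the forecaster reasoned that C5 would be left with only two sigma bonds. It thought that donation from a lone pair of the ring oxygen would offset only a small part of what the ring gives up. The forecaster judged that the product should therefore lie very high above the reactant. It reasoned that the return of the hydrogen from C4 to C5 should cost little. The forecaster concluded that the forward barrier should stand close to the energy of the product plus that small return barrier. For a step of this kind the forecaster expected a late transition state. It pictured the hydrogen bridging the two carbons and displaced toward C4. The new bond was expected to be already fairly short, and the breaking bond was expected to be the longer of the two.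

The geometry comes before the energies. At the saddle point the calculation gives lengths of 1.29 Å for C4-H5 and 1.37 Å for C5-H5 at the transition state. For reference, the calculation gives C5-H5 measuring 1.09 Å at the reactant end of the path, and it gives C4-H5 measuring 1.11 Å at the product end of the path. The stationary point has a single imaginary frequency of 1297i cm-1. How far the bonds have changed is a matter of bond orders, and for these a convention applies: charges are IAO charges and bond orders are Wiberg bond orders in the IAO basis, at B3LYP-D3(BJ)/def2-SVP. The calculation gives a C4-H5 bond order of 0.49 at the transition state and a C5-H5 bond order of 0.39. Expressed as progress, the two forming and breaking bonds have made 57% of their change in bond order on average. The calculation also gives a synchronicity of 0.96 at the transition state, and along the path the bonds change in one stage. The bond between the two carbons is drawn double in the reactant and single in the product; the calculation gives a C5-C4 bond order of 1.35 at the transition state.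

The energies need a convention as well: unless something else is named, an energy here is an electronic energy at ωB97M-V/def2-TZVP on geometries from B3LYP-D3(BJ)/def2-SVP in the gas phase, and a barrier is counted from the minimum at the reactant end of the path. The calculation gives a reaction energy of 60.3 kcal/mol in electronic energy between the minima at the two ends of the path at ωB97M-V/def2-TZVP//B3LYP-D3(BJ)/def2-SVP in the gas phase. For the height of the saddle point three methods can be set side by side: on this one geometry the barrier in electronic energy above the minimum at the reactant end of the path in the gas phase comes to 80.1 kcal/mol at B3LYP-D3(BJ)/def2-SVP, 77.6 kcal/mol at M06-2X/def2-TZVP and 75.7 kcal/mol at ωB97M-V/def2-TZVP.

What remains is the account of the forecast, item by item. On the forming bond, the blind forecast of 1.28 Å for C4-H5 at the transition state came out 0.01 Å too short, which counts as a hit. On the breaking bond, the forecast of 1.35 Å for C5-H5 came out 0.02 Å too short, which counts as a hit. On the energy, the blind forecast of 78.0 kcal/mol for the barrier in electronic energy above the minimum at the reactant end of the path at ωB97M-V/def2-TZVP//B3LYP-D3(BJ)/def2-SVP in the gas phase came out 2.3 kcal/mol too high. On the place of the saddle point along the path, the blind forecast that the transition state would be late does not hold: the saddle point is central.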